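In `CC(=O)[N-:4]/[N+:8](C)=[N:9]/C` an acetyl group sits on the end atom N4 and a methyl group on the end atom N9, and a further methyl group sits on the middle atom N8. In `CC(=O)O[CH:1]=[CH2:3]` an acetoxy group sits on C1, and C3 is an unsubstituted methylene end. The product drawn for this pair is `CC(=O)O[C@H:1]1[N:9](C)[N:8](C)[N:4](C(C)=O)[CH2:3]1`.

As drawn, from left to right, this step is a 1,3-dipolar cycloaddition of an azimine to an alkene.

N4 carries the formal negative charge and N8 the formal positive charge, and a double bond joins N8 to N9. A second double bond joins C1 to C3. Two bonds form: N9-C1, between the nitrogen end bearing methyl and the carbon bearing acetoxy, and N4-C3, between the nitrogen end bearing acetyl and the methylene end. N9-N8 drops to a single bond, and C1-C3 drops to a single bond. The product has a five-membered ring of C1, N9, N8, N4 and C3, and it carries no formal charge. C1 is a stereocentre in the product, drawn with one configuration.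

Every barrier here is an electronic energy at B3LYP-D3(BJ)/def2-SVP; a solvent model enters by single points alone, on the geometries optimised in the gas phase; barriers are heights above the separated molecules. This step's barrier is 3.4 kcal/mol in the gas phase and 5.7 kcal/mol in a conductor-like polarizable continuum model of toluene; the shift with the change of medium is +2.3 kcal/mol. Looking at all 203 counted steps of this class, the median of the shifts is +2.3 kcal/mol, and +1.0 kcal/mol to +3.5 kcal/mol is the span of eight in ten; this step, itself counted, lies within that span. For a further step that belongs to this class, add 2.3 kcal/mol to the value in the gas phase, and the result estimates that step's barrier in the conductor-like model of toluene, in most cases within 1.3 kcal/mol (so far does the span reach from its median); the margin is on the shift alone, not on how true the continuum model is; more than half of the median shift is margin here (1.3 kcal/mol of 2.3 kcal/mol): the direction carries to a further step, the size much less so. Put to this step, the rule gives 3.4 kcal/mol plus 2.3 kcal/mol, or 5.7 kcal/mol: to the tenth the barrier computed in the conductor-like model of toluene; the barrier in the gas phase, left as it is, lies 2.3 kcal/mol from the value computed in the conductor-like model of toluene.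

How often such an estimate holds was counted on some computed cases of the class; for further cases it may hold less often.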